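Student: How does formaldehyde add to this allene, and how high is the barrier?

Look at what surrounds the reacting atoms. The two reactants are `[O:8]=[CH2:3]` and `C=[C:9]=[CH:2][CH:5](C)N`. C9 is the central carbon of the allene, doubly bonded to a terminal methylene group on one side and to C2 on the other. C2 is bonded to C5, and C5 carries a methyl group, an amino group and the hydrogen H5. In formaldehyde, C3 is doubly bonded to O8. The product is `C=[C:9]([CH2:3][OH:8])/[CH:2]=[C:5](\C)N`. Setting the drawings side by side, C3-C9 forms, O8-H5 forms and C5-H5 breaks. C9-C2 drops to a single bond, C5-C2 rises to a double bond, and C3-O8 drops to a single bond. The reacting atoms C3, C9, C2, C5, H5 and O8 make a ring of six atoms at the transition state.

What would one expect from the drawings alone? A forecaster reasoned that the amino group should weaken the bond from C5 to H5 and should stabilise positive charge growing on C5. It thought that the methyl group would help in the same direction. The forecaster argued that the allene should be a high-energy pi system and that the product would gain conjugation, so it expected a lowered barrier. It reasoned that bending the allene at its central carbon would work against this. For the geometry, the forecaster expected the new carbon-carbon bond to be further along than the hydrogen transfer at the saddle point. It thought that the hydrogen would still sit largely on its donor carbon.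

The saddle point and the energies are the RGD1 data set's: electronic energies at B3LYP-D3/TZVP in the gas phase, each side as the set optimised it, each molecule on its own. The set assigned the saddle point to this reaction with a trained classifier and reports no path followed from it at a DFT level. Bond orders (Wiberg, IAO basis) and IAO charges are ours, at B3LYP-D3(BJ)/def2-SVP on the set's geometries.

Now the geometry of the six-atom ring. The optimised saddle point has 2.00 Å for C3-C9 and 1.39 Å for O8-H5 and 1.25 Å for C5-H5 at the transition state. On the carbon-carbon distance: the forecast of 1.85 Å for C3-C9 was 0.15 Å too short, which counts as a hit. The forecast of 1.25 Å for C5-H5 was exactly right, which counts as a hit.

How far has each bond come? By bond order, C3-C9 has made 48% of its change in bond order, and C5-H5 has made 42% of its change in bond order. For the oxygen end of the transfer, O8-H5 has made 37% of its change in bond order. Comparing carbon-carbon bonding with the hydrogen's release: the blind forecast that C3-C9 would be further along than C5-H5 at the transition state has the numbers leaning in its favour: they put C3-C9 ahead, though not by enough on every measure for a firm call. As to where the saddle point stands between the two sides, the transition state is central.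

Only now the energies. The calculation finds a barrier of 24.7 kcal/mol above the separate reactants. Regarding that height, the blind forecast of 19.0 kcal/mol for the barrier was 5.7 kcal/mol too low. The two sides compare with a reaction energy of -32.4 kcal/mol. For the way back, the product faces a reverse barrier of 57.1 kcal/mol above the product.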